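`O=CC1C[CH2:8][CH2:1][NH:5]1`

The bonds to make and break lie among C1, C8 and H1 in `O=CC1C[CH2:8][CH2:1][NH:5]1>>[H]/[C-:1]=[NH+:5]/C(C=O)C[CH3:8]`. The bonds that change in this step: a carbon-hydrogen bond forms, a carbon-carbon bond breaks, a carbon-hydrogen bond breaks and a carbon-nitrogen single bond becomes a double bond; the members of its class, steps that start from one molecule, drawn from two public data sets and recomputed here, share this pattern. The class takes in which changing bonds share an atom and leaves out all else in a structure; in size the members go up to 10 non-hydrogen atoms.

The reactant is a pyrrolidine: a saturated five-membered ring of four carbons and one nitrogen, with an aldehyde group on a ring carbon next to the nitrogen. N5 is that nitrogen, and it bears one hydrogen. C1 is the ring carbon on the other side of N5, a methylene carbon bearing H1 and a second hydrogen, and it is bonded to N5 and to C8. C8 is a methylene carbon as well, and its other ring neighbour is another methylene carbon. C1-C8 breaks, which opens the ring. C1-H1 breaks too, and H1 goes over to C8, where C8-H1 forms. C1-N5 rises to a double bond. At the saddle point three of the four named atoms form a ring, and the other labelled atom lies outside it. The product is an open chain: C8 is now the methyl end of an ethyl group on the carbon that bears the aldehyde, C1 is a terminal carbon bearing one hydrogen and a formal negative charge, and N5 bears a formal positive charge along with its hydrogen.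

Electronic energies in the gas phase, barriers from the minimum at the reactant end of the path; both levels on geometries from B3LYP-D3(BJ)/def2-SVP. At B3LYP-D3(BJ)/def2-SVP this step's barrier is 71.1 kcal/mol, at ωB97M-V/def2-TZVP 79.4 kcal/mol: a move by +8.3 kcal/mol. Over 94 steps of the class, computed alike, that change has a median of +5.3 kcal/mol; its middle eight tenths run from +0.8 kcal/mol to +9.3 kcal/mol: this step lies inside that span. Take the barrier at B3LYP-D3(BJ)/def2-SVP of a next step computed alike and add the median of its class; the barrier at ωB97M-V/def2-TZVP should lie within 4.5 kcal/mol of that: eight of ten or more of the counted steps lay inside. With nothing added this step's barriers at B3LYP-D3(BJ)/def2-SVP and at ωB97M-V/def2-TZVP lie 8.3 kcal/mol apart; the class's median added gives a sum of 76.4 kcal/mol, 3.0 kcal/mol away: within the allowance. This step is one of the 94 steps counted.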